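The ether `Fc1cccc(/[CH:7]=[CH:3]/[O:2][CH2:4][CH:5]=[CH2:8])c1` bears a meta-fluorophenyl group on C7, and that group is the only one on the reacting atoms outside the chain itself. C7 is joined to C3 by a double bond, with the aryl group and O2 trans across it. O2 links C3 to the allyl chain, which runs from the methylene carbon C4 through C5 to the terminal methylene carbon C8. C3 and C5 each carry one hydrogen, and the fluorine stands on the ring, several bonds from any atom that changes.

The rearrangement is `Fc1cccc(/[CH:7]=[CH:3]/[O:2][CH2:4][CH:5]=[CH2:8])c1>>Fc1cccc([C@H:7]([CH2:8][CH:5]=[CH2:4])[CH:3]=[O:2])c1`. C7-C8 forms and O2-C4 breaks. Around them, C3-O2 rises to a double bond, C4-C5 rises to a double bond, C7-C3 drops to a single bond and C5-C8 drops to a single bond. These changes are common to both paths, which go by the shape of the ring of six reacting atoms at the transition state: chair or boat. C7 becomes a stereocentre, and the chair path leads to `C=CC[C@H](C=O)c1cccc(F)c1`, the boat path to `C=CC[C@@H](C=O)c1cccc(F)c1`, the two drawn as mirror images. The hand drawn is arbitrary: the ether is achiral, and each path gives both enantiomers equally.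

From these structures the forecaster reasoned that any difference would lie in the transition states. It expected the chair to give the aryl group on C7 a pseudo-equatorial place at small cost. It expected that the boat would eclipse the ring atoms and bring the hydrogens on C3 and C5 into close contact. The aryl group would have no comfortable place there. The forecaster thought that the fluorine would shift both barriers nearly equally. The forecaster argued that the aryl group would add somewhat to a chair preference that this skeleton should show anyway. The forecaster expected that the chair path would have the lower barrier, and it guessed a definite figure for the gap.

What follows is electronic energy at ωB97M-V/def2-TZVP on geometries from B3LYP-D3(BJ)/def2-SVP in the gas phase wherever nothing else is named, with each barrier counted from the reactant at its lowest located minimum. For the two barriers, the blind forecast that the chair path would have the lower barrier holds: the barrier in electronic energy above the reactant at its lowest located minimum at ωB97M-V/def2-TZVP//B3LYP-D3(BJ)/def2-SVP in the gas phase on the boat path, 36.4 kcal/mol, is higher than that on the chair path, 31.7 kcal/mol. The blind forecast of 6.0 kcal/mol for the gap by which the chair path would lie below the other, both barriers taken in electronic energy above the reactant at its lowest located minimum at ωB97M-V/def2-TZVP//B3LYP-D3(BJ)/def2-SVP in the gas phase, came out 1.3 kcal/mol too large, which counts as a hit.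

In the calculation, the barrier in electronic energy above the reactant at its lowest located minimum at ωB97M-V/def2-TZVP//B3LYP-D3(BJ)/def2-SVP in the gas phase of the chair path lies 4.7 kcal/mol below that of the boat path. On these energies, the chair path is favoured over the boat path, of the paths computed.

How far have the reacting bonds come at each saddle point, and do the breaking and the forming bond keep pace? Charges are IAO charges and bond orders are Wiberg bond orders in the IAO basis, at B3LYP-D3(BJ)/def2-SVP. The transition state is central in both paths. Within the chair path, O2-C4 is further along than C7-C8 at the chair transition state. Turning to the boat path, at the boat transition state, C7-C8 is less advanced than O2-C4. Put as one figure for each saddle point, the synchronicity at the chair transition state, 0.66, is larger than that at the boat transition state, 0.58. For the remaining comparison across the ring atoms, the two paths are about the same in the mean share of their change in bond order that the two forming and breaking bonds have made, the charge on C7, the charge on O2, the charge on C4 and the charge on C8, all at the transition state.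

At the end of each path stands the same racemic aldehyde, and the reaction energy in electronic energy between the separate, relaxed molecules of the two sides at ωB97M-V/def2-TZVP//B3LYP-D3(BJ)/def2-SVP in the gas phase on the boat path, -15.7 kcal/mol, and that on the chair path, -15.7 kcal/mol, are about the same. The same two saddle points have a second pair of energies: the barrier in electronic energy above the reactant at its lowest located minimum at B3LYP-D3(BJ)/def2-SVP in the gas phase on the chair path, 26.9 kcal/mol, is lower than that on the boat path, 30.1 kcal/mol.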